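`C[C@@H:1]1[C:6](c2ccccc2F)=[CH:2][CH2:4][S:8]1(=O)=O`

A methyl group sits on C1 and a fluorophenyl group on C6 in the reaction `C[C@@H:1]1[C:6](c2ccccc2F)=[CH:2][CH2:4][S:8]1(=O)=O>>C/[CH:1]=[C:6](/c1ccccc1F)[CH:2]=[CH2:4].O=[S:8]=O`. The ring has five atoms, and S8 bears two oxygens. C1 and C4 are the two ring carbons bonded to S8. C6 is joined to C2 by the ring's double bond.

What has to change? C1-S8 breaks and C4-S8 breaks. C1-C6 rises to a double bond, C2-C4 rises to a double bond, and C6-C2 drops to a single bond.

As drawn, from left to right, this step is a cheletropic loss of sulfur dioxide from a 3-sulfolene to a diene.

What should such a step cost? From these structures one would expect both carbon-sulfur bonds to lengthen together on the way to the saddle point. The forecaster reasoned that the methyl group on C1 would ease the breaking bond. It expected the methyl and aryl groups to bring the barrier under that of the parent ring.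

What should the whole step cost? The forecaster argued that the step would trade two carbon-sulfur bonds for one new carbon-carbon pi bond and free sulfur dioxide. The products should still lie above the reactant in electronic energy, and the conjugated aryl diene should narrow that gap.

How high is the climb? What follows is electronic energy at ωB97M-V/def2-TZVP on geometries from B3LYP-D3(BJ)/def2-SVP in the gas phase wherever nothing else is named, with each barrier counted from the reactant at its lowest located minimum. The calculation finds a barrier in electronic energy above the reactant at its lowest located minimum at ωB97M-V/def2-TZVP//B3LYP-D3(BJ)/def2-SVP in the gas phase that comes to 38.3 kcal/mol. The blind forecast of 34.0 kcal/mol for the barrier in electronic energy above the reactant at its lowest located minimum at ωB97M-V/def2-TZVP//B3LYP-D3(BJ)/def2-SVP in the gas phase was 4.3 kcal/mol too low.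

What happens to that number as the kind of energy changes? Zero-point energy is the vibrational energy that a molecule keeps even in its lowest vibrational state. With it comes a barrier in electronic energy with zero-point energy above the reactant at its lowest located minimum at ωB97M-V/def2-TZVP//B3LYP-D3(BJ)/def2-SVP in the gas phase that comes to 36.1 kcal/mol. The next kind of energy brings a barrier in enthalpy above the reactant at its lowest located minimum at ωB97M-V/def2-TZVP//B3LYP-D3(BJ)/def2-SVP in the gas phase that comes to 36.6 kcal/mol. Then stands a barrier in free energy (harmonic, 1 atm) above the reactant at its lowest located minimum at ωB97M-V/def2-TZVP//B3LYP-D3(BJ)/def2-SVP in the gas phase that comes to 35.3 kcal/mol. A separate treatment of the low modes gives a barrier in free energy (low modes after Grimme, 1 atm) above the reactant at its lowest located minimum at ωB97M-V/def2-TZVP//B3LYP-D3(BJ)/def2-SVP in the gas phase that comes to 35.5 kcal/mol. The standard state comes next, with a barrier in free energy (harmonic, 1 M) above the reactant at its lowest located minimum at ωB97M-V/def2-TZVP//B3LYP-D3(BJ)/def2-SVP in the gas phase that comes to 35.3 kcal/mol beside a barrier in free energy (low modes after Grimme, 1 M) above the reactant at its lowest located minimum at ωB97M-V/def2-TZVP//B3LYP-D3(BJ)/def2-SVP in the gas phase that comes to 35.5 kcal/mol.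

From where is the climb counted? Every barrier so far starts from the reactant at its lowest located minimum. The minimum at the reactant end of the path is a second starting point. Counted from there, the calculation has a barrier in electronic energy above the minimum at the reactant end of the path at ωB97M-V/def2-TZVP//B3LYP-D3(BJ)/def2-SVP in the gas phase that comes to 37.2 kcal/mol.

Where does the step lead? The path closes on a 16.1 kcal/mol reaction energy in electronic energy between the minima at the two ends of the path at ωB97M-V/def2-TZVP//B3LYP-D3(BJ)/def2-SVP in the gas phase. Beside it stands a 3.6 kcal/mol reaction energy in electronic energy between the minima at the two ends of the path at B3LYP-D3(BJ)/def2-SVP in the gas phase. The step also shows a 21.1 kcal/mol reaction energy in electronic energy between the separate, relaxed molecules of the two sides at ωB97M-V/def2-TZVP//B3LYP-D3(BJ)/def2-SVP in the gas phase. The blind forecast of 5.0 kcal/mol for the reaction energy in electronic energy between the separate, relaxed molecules of the two sides at ωB97M-V/def2-TZVP//B3LYP-D3(BJ)/def2-SVP in the gas phase was 16.1 kcal/mol too low.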